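In `FC(F)(F)[C:9]1=[C:5](C2CCC2)[C@@H:4]2CC[C@H:2]1[C:7]2=[O:3]>>[O+:3]#[C-:7].FC(F)(F)[C:9]1=[CH:2]CC[CH:4]=[C:5]1C1CCC1`, the starting ketone carries a trifluoromethyl group on C9 and a cyclobutyl ring, four carbons closed on themselves, on C5. These two carbons are the ends of a double bond. Next to them stand the two carbons that hold the ketone: C2 is bonded to C9, C4 is bonded to C5, and each of C2 and C4 bears one hydrogen. A chain of two methylene groups joins C2 to C4 along one side of the molecule. The ketone carbon C7, double-bonded to O3, is joined to both C2 and C4 and has no other carbon neighbour. The main ring of the reactant counts six carbons, and the carbonyl carbon spans it as a one-atom link. In the reaction the C4-C7 bond breaks and the C2-C7 bond breaks, C7-O3 rises to a triple bond, and C7 leaves with its oxygen O3 as a free molecule of carbon monoxide. The other product is a ring with no carbonyl left and two new double bonds in it: C4-C5 rises to a double bond and C9-C2 rises to a double bond, while C5-C9 drops to a single bond. For this reaction's class there is a card (the numbers of one class's reactions, counted together), made from 33 reactions that we computed ourselves; as drawn, each is a cheletropic loss of carbon monoxide from a cyclic ketone to a diene; they all start from a 7-norbornenone with groups on both carbons of the double bond; they have 15 to 19 non-hydrogen atoms in all. Electronic energies throughout, at ωB97M-V/def2-TZVP//B3LYP-D3(BJ)/def2-SVP in the gas phase; barriers are measured from the minimum at the reactant end of the path. The barriers on the card centre on a median of 38.1 kcal/mol and, for eight of ten, stay between 35.6 kcal/mol and 39.3 kcal/mol. As an estimate for a member left out, the median of the others has a mean absolute error of 1.2 kcal/mol; for 82% of the members it lies within two kcal/mol. The card's estimate for this reaction, made without it, comes to 38.1 kcal/mol. Computed for this reaction itself, the barrier is 38.8 kcal/mol. This reaction's barrier falls inside the span of eight of ten of the card's barriers. By 0.7 kcal/mol the estimate is too low: a miss smaller than the card's mean error, 1.2 kcal/mol. The two breaking bonds go by length on the card: the shorter of each reaction with the shorter ones, the longer with the longer; at the saddle point, the shorter breaking bond (C2-C7 here) measures 1.96 Å to 2.10 Å in eight of ten of the card's reactions, 2.05 Å by the card's estimate and 2.10 Å in the calculation; the longer breaking bond (C4-C7 here) measures 2.11 Å to 2.27 Å in eight of ten of the card's reactions, 2.16 Å by the card's estimate and 2.11 Å in the calculation.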